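`[CH:6]#[N+:1][CH2-:5].C[C:4]#[C:8]c1ccoc1>>C[C:4]1=[C:8](c2ccoc2)[CH:6]=[N:1][CH2:5]1`

`Fc1ccc([C:6]#[N+:1][CH2-:5])cc1.C[C:4]#[C:8]c1ccoc1>>C[C:4]1=[C:8](c2ccoc2)[C:6](c2ccc(F)cc2)=[N:1][CH2:5]1`

As drawn, from left to right, either reaction is a 1,3-dipolar cycloaddition of a nitrile ylide to an alkyne.

What stays the same in both reactions is the alkyne, whose C4 carries a methyl group and whose C8 carries a furan ring, attached through a beta carbon of that ring. The framework of the ylide is shared as well: a chain of three atoms in which C6 is triply bonded to N1 and N1 is singly bonded to the methylene end C5, with a formal positive charge on N1 and a formal negative charge on C5. In both reactions C6-C8 forms and C5-C4 forms, joining the two ends of the ylide to the two alkyne carbons; no bond breaks as drawn. C8-C4, drawn triple in the alkyne, stands as a double bond in the product, and the carbon-nitrogen triple bond of the ylide appears there as a carbon-nitrogen double bond. The one group that is changed sits on C6, an atom that gains a bond: the hydrogen member has a hydrogen atom there, and the 4-fluorophenyl member has a benzene ring bonded to C6, with fluorine at the ring position para to C6. Each product is a five-membered ring of four carbon atoms and one nitrogen atom, with two double bonds in the ring. The methyl group and the furan ring stand on adjacent ring atoms, C4 and C8, and the varied group stays on C6, next to C8.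

The kind of energy and the medium stay the same throughout: electronic energy, in the gas phase; no lower barrier is named where the two lie within 1.0 kcal/mol; both levels are asked on one set of geometries, optimised at B3LYP-D3(BJ)/def2-SVP; both members' barriers are counted from the separated molecules.

The barriers at M06-2X/def2-TZVP are 13.0 kcal/mol for the hydrogen member and 11.1 kcal/mol for the 4-fluorophenyl member; between the two lies a gap of 1.9 kcal/mol, the 4-fluorophenyl member being the lower.

At ωB97M-V/def2-TZVP, the hydrogen member has a barrier of 12.3 kcal/mol and the 4-fluorophenyl member one of 10.1 kcal/mol: the 4-fluorophenyl member has the lower one, by 2.2 kcal/mol.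

From M06-2X/def2-TZVP to ωB97M-V/def2-TZVP the hydrogen member's barrier moves by -0.7 kcal/mol and the 4-fluorophenyl member's by -1.0 kcal/mol; with its sign, as the 4-fluorophenyl member's barrier less the hydrogen member's, the gap reads -1.9 kcal/mol and then -2.2 kcal/mol: a move of 0.3 kcal/mol.

Among 173 counted pairs that 185 reactions of the class form, the sizes of the moves have these medians: 0.4 kcal/mol for a barrier, 0.2 kcal/mol for a gap; for eight of ten gaps the move is 0.3 kcal/mol or less; the order that is called at M06-2X/def2-TZVP, in 101 pairs, stands at ωB97M-V/def2-TZVP in 97, is turned round in none and is too close to call in 4; this pair is among those counted.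

Turning to a further pair of the class, carry the gap over from M06-2X/def2-TZVP to ωB97M-V/def2-TZVP unchanged and allow 0.3 kcal/mol, which covers eight cases of ten; a single barrier is another matter: its median move, 0.4 kcal/mol, is at least twice the gap's, 0.2 kcal/mol; these numbers leave aside how near either level comes to the truth.

This pair's gap moves by 0.3 kcal/mol, within the 0.3 kcal/mol that eight of ten keep; the pair's order holds: the 4-fluorophenyl member has the lower barrier at M06-2X/def2-TZVP and at ωB97M-V/def2-TZVP.

How often such an estimate holds was counted on some computed cases of the class; for further cases it may hold less often.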